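`C[C:4]([CH:6]=[CH2:5])=[CH2:3].C[C:9](c1ccccc1)=[S:1]`

Six atoms, S1, C9, C3, C4, C6 and C5, make up the ring in which the bonds change at the saddle point of the step `C[C:4]([CH:6]=[CH2:5])=[CH2:3].C[C:9](c1ccccc1)=[S:1]>>C[C:4]1=[CH:6][CH2:5][S:1][C@@:9](C)(c2ccccc2)[CH2:3]1`. The step drawn here, read from left to right, is a hetero-Diels-Alder reaction of a diene with a thiocarbonyl compound. The four carbons C3, C4, C6 and C5 belong to the diene `[CH2:5]=[CH:6][C:4](=[CH2:3])C`, whose methyl group stands on C4 and whose two methylene ends are C3 and C5. The other two ring atoms belong to the thiocarbonyl compound `C[C:9](=[S:1])c1ccccc1`, where C9 carries a methyl group and a phenyl group and is double-bonded to S1. Reading the two sides of the drawing, C3-C9 forms and C5-S1 forms. C9-S1 drops to a single bond. C3-C4 and C6-C5 each drop to a single bond, and C4-C6 rises to a double bond, which places the remaining double bond of the product `C[C:4]1=[CH:6][CH2:5][S:1][C@@:9](C)(c2ccccc2)[CH2:3]1` between C4 and C6.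

The transition state located for this step is endo, with phenyl as the reference group. This saddle point and the minima on both sides were optimised at B3LYP-D3(BJ)/def2-SVP in the gas phase, and every other level discussed here is a single point on those geometries. Two questions are open. How high is the barrier, and what energy separates the two sides of the step? How far do these numbers differ from level to level?

Energies are given in electronic energy at B3LYP-D3(BJ)/def2-SVP in the gas phase and a barrier is counted from the separated molecules, unless something else is named. For the climb to the saddle point, the calculation finds a 6.1 kcal/mol barrier in electronic energy above the separated molecules at B3LYP-D3(BJ)/def2-SVP in the gas phase. Between the two sides of the step, the computed value is a reaction energy of -35.3 kcal/mol in electronic energy between the separate, relaxed molecules of the two sides at B3LYP-D3(BJ)/def2-SVP in the gas phase.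

The next level to examine carries the same functional name as the geometry's level and a different basis set. Its single points give a 6.2 kcal/mol barrier in electronic energy above the separated molecules at B3LYP-D3(BJ)/6-31G(d)//B3LYP-D3(BJ)/def2-SVP in the gas phase. For the two sides of the step, they give a reaction energy of -34.6 kcal/mol in electronic energy between the separate, relaxed molecules of the two sides at B3LYP-D3(BJ)/6-31G(d)//B3LYP-D3(BJ)/def2-SVP in the gas phase. Going from B3LYP-D3(BJ)/def2-SVP to B3LYP-D3(BJ)/6-31G(d)//B3LYP-D3(BJ)/def2-SVP, in electronic energy in the gas phase, moves the barrier, counted from the separated molecules, by 0.1 kcal/mol: the two values count as about the same.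

The remaining level differs from the geometry's level in both name parts, the functional and the basis set. On the saddle point, its single point gives a 9.5 kcal/mol barrier in electronic energy above the separated molecules at M06-2X/6-311+G(d,p)//B3LYP-D3(BJ)/def2-SVP in the gas phase. Its single points on the minima give a reaction energy of -38.1 kcal/mol in electronic energy between the separate, relaxed molecules of the two sides at M06-2X/6-311+G(d,p)//B3LYP-D3(BJ)/def2-SVP in the gas phase. Going from B3LYP-D3(BJ)/def2-SVP to M06-2X/6-311+G(d,p)//B3LYP-D3(BJ)/def2-SVP, in electronic energy in the gas phase, raises the barrier, counted from the separated molecules, by 3.4 kcal/mol.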